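Propyne plus an aryl nitrile oxide, reading the drawing before anything else. In `Clc1cccc([C:8]#[N+:4][O-:6])c1` the chlorophenyl ring sits on C8, C8 is triple-bonded to N4, and N4 carries O6. In `C[C:3]#[CH:1]` C3 bears the methyl group and C1 bears a hydrogen. C8 and O6 are the reacting ends of one partner, C1 and C3 those of the other. That leaves two pairings. `Clc1cccc([C:8]#[N+:4][O-:6])c1.C[C:3]#[CH:1]>>C[c:3]1[c:8](-c2cccc(Cl)c2)[n:4][o:6][cH:1]1` makes C8-C3 and O6-C1: this is the substituted carbon at carbon path, with the methyl and aryl groups on neighbouring ring carbons in `Cc1conc1-c1cccc(Cl)c1`. `Clc1cccc([C:8]#[N+:4][O-:6])c1.C[C:3]#[CH:1]>>C[c:3]1[o:6][n:4][c:8](-c2cccc(Cl)c2)[cH:1]1` makes C8-C1 and O6-C3: this is the substituted carbon at oxygen path, with C1 standing between those two groups in `Cc1cc(-c2cccc(Cl)c2)no1`.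

The forecaster reasoned that the aryl-bearing C8 would want the bare C1. It thought that the small O6 would take the methyl-bearing C3. The forecaster expected that aryl and methyl side by side at C8-C3 would raise the barrier. The forecaster argued that the methyl group would make C1 the more nucleophilic end and that C8 would be the electrophilic centre of the dipole. The forecaster expected that the substituted carbon at oxygen path would have the lower barrier. It judged that one methyl group should give a clear gap, though not an enormous one.

Convention from here on: unless the sentence names something else, read every energy as electronic energy at ωB97M-V/def2-TZVP on geometries from B3LYP-D3(BJ)/def2-SVP in the gas phase and every barrier as measured from the separated molecules. The blind forecast that the substituted carbon at oxygen path would have the lower barrier holds: the barrier in electronic energy above the separated molecules at ωB97M-V/def2-TZVP//B3LYP-D3(BJ)/def2-SVP in the gas phase on the substituted carbon at oxygen path, 14.6 kcal/mol, is lower than that on the substituted carbon at carbon path, 16.8 kcal/mol. As for the size of the gap, the blind forecast of 2.5 kcal/mol for the gap by which the substituted carbon at oxygen path would lie below the other, both barriers taken in electronic energy above the separated molecules at ωB97M-V/def2-TZVP//B3LYP-D3(BJ)/def2-SVP in the gas phase, came out 0.3 kcal/mol too large, which counts as a hit.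

Now the transition states, each with the reacting atoms in a ring of five. In both products C8-N4 and C1-C3 are ring bonds, no longer triple as drawn. For the substituted carbon at carbon path, the optimised structure has C8-C3 at 2.25 Å and O6-C1 at 2.26 Å at the transition state of the substituted carbon at carbon path. For anything on how far a bond has come, bond orders are Wiberg bond orders in the IAO basis, at B3LYP-D3(BJ)/def2-SVP. C8-C3 and O6-C1 are about equally far along at the transition state of the substituted carbon at carbon path. The two forming bonds have made 20% of their change in bond order on average at the transition state of the substituted carbon at carbon path, and this path shows a synchronicity of 0.94 at the transition state of the substituted carbon at carbon path.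

Over on the substituted carbon at oxygen path, the structure has C8-C1 at 2.21 Å and O6-C3 at 2.42 Å at the transition state of the substituted carbon at oxygen path. There the two forming bonds have made 18% of their change in bond order on average, and the path shows a synchronicity of 0.81 at the transition state of the substituted carbon at oxygen path.

Setting the two saddle points side by side, the mean share of their change in bond order that the two forming bonds have made at the transition state of the substituted carbon at oxygen path, 18%, and that at the transition state of the substituted carbon at carbon path, 20%, are about the same. Next the synchronicity: the synchronicity at the transition state of the substituted carbon at oxygen path, 0.81, is smaller than that at the transition state of the substituted carbon at carbon path, 0.94. On position along the path, the transition state is early in both paths.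

Back to the energies. The substituted carbon at oxygen path is favoured over the substituted carbon at carbon path, of the paths computed, and the barrier in electronic energy above the separated molecules at ωB97M-V/def2-TZVP//B3LYP-D3(BJ)/def2-SVP in the gas phase of the substituted carbon at carbon path lies 2.2 kcal/mol above that of the substituted carbon at oxygen path. A second pair of barriers to keep beside these: the barrier in electronic energy above the separated molecules at B3LYP-D3(BJ)/def2-SVP in the gas phase on the substituted carbon at oxygen path, 10.4 kcal/mol, is lower than that on the substituted carbon at carbon path, 13.1 kcal/mol. Finally the products: the reaction energy in electronic energy between the separate, relaxed molecules of the two sides at ωB97M-V/def2-TZVP//B3LYP-D3(BJ)/def2-SVP in the gas phase on the substituted carbon at carbon path, -81.9 kcal/mol, is higher than that on the substituted carbon at oxygen path, -86.1 kcal/mol.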